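The forecaster thought first of a ring closure of an open diene, in which the two terminal carbons would bond to each other. In the reactant `C[C:3](=[CH2:5])/[CH:4]=[CH:2]/N` the four labelled carbons make an open chain: C5 is doubly bonded to C3, C3 is singly bonded to C4, and C4 is doubly bonded to C2. C3 bears the methyl group and C2 the amino group. In the product `C[C:3]1=[CH:4][C@@H:2](N)[CH2:5]1` the same four carbons make a four-membered ring. C2-C5 forms. C3-C5 drops to a single bond, C3-C4 rises to a double bond, and C4-C2 drops to a single bond.

The forecaster reasoned that the small ring of the product would be costly and that the conjugation of the open chain would be given up on closure. It reasoned that the amino group should stabilise the open reactant by donating into the pi system, and that this donation would be absent in the product, where the nitrogen would sit on a saturated carbon. The forecaster concluded that the closure should be endothermic and that the donor should push the barrier up somewhat. The methyl group was expected to change hardly anything. The forecaster judged that neither group could lower the barrier by stabilising charge at the transition state. Since the step was expected to cost energy and the termini would have to rotate considerably to meet, the forecaster inferred that the transition state should be late, close in appearance to the product. The new bond was expected to be inside van der Waals contact, but still much longer than a single bond.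

The RGD1 data set gives the saddle point and the energies: electronic energies at B3LYP-D3/TZVP in the gas phase, each side as the set optimised it. Ours, on the set's geometries, are the bond orders (Wiberg, IAO basis) and the IAO charges, at B3LYP-D3(BJ)/def2-SVP. The set assigned the saddle point to this reaction with a trained classifier, and it reports no path followed from it at a DFT level.

The optimised saddle point, where the reacting atoms form a ring of four atoms, has C2-C5 at 2.26 Å at the transition state. On this distance, the forecast of 2.15 Å for C2-C5 was 0.11 Å too short, which counts as a hit. The new contact carries a bond order of 0.52 for C2-C5. Around the rest of the ring the analysis assigns a bond order of 1.32 for C3-C5, a bond order of 1.58 for C3-C4 and a bond order of 1.24 for C4-C2. Expressed as a share of the difference between reactant and product, C2-C5 has made 48% of its change in bond order. The blind forecast that the transition state would be late does not hold: the transition state is central.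

The energies come next. The two minima are separated by a 16.9 kcal/mol reaction energy. For the ring opening the data set has a reverse barrier above the product that comes to 36.5 kcal/mol. The closure itself has a 53.4 kcal/mol barrier above the reactant. Against that value, the blind forecast of 41.0 kcal/mol for the barrier was 12.4 kcal/mol too low.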